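The reactant is `C#C[C@@H](OC=C)C(OC)OC`, with labels `COC(OC)[C@@H:8]([C:4]#[CH:2])[O:5][CH:6]=[CH2:1]`. C8 is the crossing point of the molecule. It carries a hydrogen, a carbon that bears two methoxy groups, the ethynyl group made of C4 and C2, and the oxygen O5. O5 in turn carries a vinyl group, C6 and its methylene end C1. C2 is the end of the alkyne and holds one hydrogen.

Which bonds must change to reach `COC([CH:8]=[C:4]=[CH:2][CH2:1][CH:6]=[O:5])OC`? The drawn structures show six. C1-C2 forms and O5-C8 breaks. C6-O5 rises to a double bond, and so does C8-C4. C1-C6 drops to a single bond, and the triple bond C4-C2 drops to a double bond. The result is an allene over C8, C4 and C2, joined through the methylene C1 to an aldehyde at C6. The six atoms C1, C6, O5, C8, C4 and C2 form the ring of the transition state.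

What would one expect from the structures alone? The forecaster reasoned that no intermediate with separated charges or unpaired electrons could compete with the cyclic saddle, so the path should run in one stage. It reasoned that the substituted C8 and the gain of a carbonyl group should push the cleavage of O5-C8 forward. It thought that drawing the linear alkyne end toward C1 would be costly, so that O5-C8 should change before C1-C2. The forecaster pictured partial bonds at both ends of the ring, so the transition state was expected to be central. For the height, the forecaster judged the alkyne end a poorer partner than an alkene, and it expected the barrier to lie somewhat above that of a simple allyl case.

Two conventions come before the path itself. In what follows, energies are given in electronic energy at B3LYP-D3(BJ)/def2-SVP in the gas phase, unless something else is named, and a barrier is counted from the minimum at the reactant end of the path. Further, by bond order is meant the Wiberg bond order in the IAO basis.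

Does the path hold any resting place between its two ends? On that point, the blind forecast that the path would run in one stage holds: the path has a single stage.

Where does the top of the path lie, and where do the two ends of the ring stand there? The calculation finds that at 40% of the stretch of the path in which the bonds change the electronic energy at B3LYP-D3(BJ)/def2-SVP in the gas phase is 23.2 kcal/mol above the minimum at the reactant end of the path, with C1-C2 at 2.10 Å (bond order 0.39), O5-C8 at 1.70 Å (0.59). This point is the saddle: the transition state lies at 40% of the stretch of the path in which the bonds change. The blind forecast that the transition state would be central does not hold: judged by how far the bond changes have come, the transition state is early.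

How do the forming and the breaking bond share the stretch? For the new bond, C1-C2 reaches half of its change at 47% of the stretch of the path in which the bonds change, and for the old one, O5-C8 reaches half of its change at 48% of that stretch. As to the sequence, the blind forecast that O5-C8 would change before C1-C2 along the path does not hold: along the path C1-C2 and O5-C8 change together.

What remains of the carbon-oxygen link close to the product end, and what has the new carbon-carbon bond become? There, at 97% of the stretch of the path in which the bonds change the electronic energy at B3LYP-D3(BJ)/def2-SVP in the gas phase is 8.7 kcal/mol below the minimum at the reactant end of the path, with C1-C2 at 1.55 Å (bond order 0.94), O5-C8 at 2.34 Å (0.05).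

How high is the climb? The path has a barrier of 23.2 kcal/mol in electronic energy above the minimum at the reactant end of the path at B3LYP-D3(BJ)/def2-SVP in the gas phase. On the same geometries the second level gives a barrier of 27.1 kcal/mol in electronic energy above the minimum at the reactant end of the path at ωB97M-V/def2-TZVP//B3LYP-D3(BJ)/def2-SVP in the gas phase. Regarding the height, the blind forecast of 28.0 kcal/mol for the barrier in electronic energy above the minimum at the reactant end of the path at B3LYP-D3(BJ)/def2-SVP in the gas phase came out 4.8 kcal/mol too high.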